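Five reacting atoms form the ring at the saddle point of this step, and the reaction as drawn carries a label on each of them: `C/[N:3]=[N+:5](\C)[N-:7]C(=O)C(F)(F)F.c1ccc([C:1]#[CH:2])nc1>>C[N:3]1[N:5](C)[N:7](C(=O)C(F)(F)F)[C:1](c2ccccn2)=[CH:2]1`

As drawn, from left to right, this step is a 1,3-dipolar cycloaddition of an azimine to an alkyne.

Which atoms does the azimine bring? It brings a chain of three nitrogens, N3, N5 and N7, with N5 in the middle. N3 carries a methyl group and is double-bonded to N5. N5 carries a second methyl group and the positive formal charge. N7 carries the negative formal charge and a trifluoroacetyl group, attached through its carbonyl carbon.

Which atoms does the alkyne bring? It brings C1 and C2, joined by a triple bond. C2 is the terminal carbon and carries one hydrogen. C1 carries a pyridine ring, attached through the ring carbon next to the ring nitrogen.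

Which ends are joined? The two ends of the nitrogen chain bond to the two alkyne carbons. N3-C2 forms, linking the methyl-bearing end of the chain to the carbon with the hydrogen. N7-C1 forms in the same step, linking the acylated end to the carbon with the pyridine ring. Two bonds form, and no bond breaks.

What happens to the multiple bonds? N3-N5 drops to a single bond. C2-C1, triple in the alkyne, is a double bond in the product.

What is new in the product? It has a five-membered ring of three nitrogens and two carbons, and no atom in it bears a formal charge.

Counted from the separated molecules; in this class two molecules meet at the saddle point; all at B3LYP-D3(BJ)/def2-SVP in the gas phase, the geometries and harmonic frequencies too.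

The energy that vibrations keep at absolute zero, the zero-point energy, differs between starting point and saddle point: that difference is added.

3.9 kcal/mol in electronic energy, 4.6 kcal/mol with zero-point energy: a correction of +0.7 kcal/mol.

In the 338 reactions counted for this class the median correction is +1.0 kcal/mol, four in five from +0.7 kcal/mol to +1.3 kcal/mol.

Among these reactions a correction of +1.0 kcal/mol brought the electronic barrier to the one with zero-point energy, within a margin of 0.3 kcal/mol, in at least four cases in five.

Here: 3.9 kcal/mol plus 1.0 kcal/mol makes 4.9 kcal/mol, against 4.6 kcal/mol computed: 0.3 kcal/mol apart, inside the margin.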